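Follow the step `COC(OC)[N+:7](=[CH2:9])[B-:5](F)(F)[CH2:2]/[CH:3]=[CH:4]/C>>COC(OC)[N:7]([CH2:9][C@H:4](C)[CH:3]=[CH2:2])[B:5](F)F` along its path: where does its transition state lie, and how high is its barrier?

On the left, boron B5 carries two fluorine atoms and a formal negative charge, and it is bonded to N7 and to the methylene carbon C2. C2 is joined to C3, and C3 is double-bonded to C4, which carries a methyl group. N7 carries a formal positive charge, a double bond to the methylene end C9, and a carbon bearing two methoxy groups. On the right, the formal charges are gone. N7 now carries B5, still with its two fluorine atoms, the same carbon with its two methoxy groups, and C9 through a single bond. C9 is joined to C4, and C4 carries the methyl group and C3, which is double-bonded to the terminal C2.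

The step drawn here, read from left to right, is a transfer of the allyl group from boron to the imine carbon within the adduct of an allylborane with an imine, over a ring of six, giving an aminoborane.

Comparing the two sides, C4-C9 forms and C2-B5 breaks. C3-C2 rises to a double bond, C4-C3 drops to a single bond, and N7-C9 drops to a single bond. Going round, B5, C2, C3, C4, C9 and N7 make up a ring of six atoms, and at the saddle point in the calculation these six lie roughly as in the boat form of cyclohexane, not as in its chair form.

Energies and bond orders now enter. Unless the sentence names something else, read every energy as electronic energy at B3LYP-D3(BJ)/def2-SVP in the gas phase and every barrier as measured from the minimum at the reactant end of the path. By bond order is meant the Wiberg bond order in the IAO basis.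

The two bonds to follow are C4-C9 and C2-B5. How far apart are C9 and C4, and how far apart are C2 and B5, at the point nearest the reactant end? 2% of the way along the stretch of the path in which the bonds change, the electronic energy at B3LYP-D3(BJ)/def2-SVP in the gas phase lies 2.9 kcal/mol above the minimum at the reactant end of the path; C4-C9 measures 2.84 Å (bond order 0.06), C2-B5 measures 1.66 Å (0.83).

Where does the transition state lie? 52% of the stretch of the path in which the bonds change lies before the transition state. Judged by how far the bond changes have come at the transition state, 38% on average (under 40% early, over 60% late), the transition state is early; the per cent of the stretch says where it lies on the way, which is another measure.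

How high does the saddle point stand? The calculation finds a barrier that comes to 8.3 kcal/mol above the minimum at the reactant end of the path, in electronic energy at B3LYP-D3(BJ)/def2-SVP in the gas phase. Beside that value stands a barrier that comes to 12.5 kcal/mol above the minimum at the reactant end of the path, in electronic energy at ωB97M-V/def2-TZVP//B3LYP-D3(BJ)/def2-SVP in the gas phase. The path has a single stage.

The atoms to look at again are C9 and C4, then C2 and B5. How far apart are they beyond the saddle point? 99% of the way along the stretch of the path in which the bonds change, the electronic energy at B3LYP-D3(BJ)/def2-SVP in the gas phase lies 18.3 kcal/mol below the minimum at the reactant end of the path; C4-C9 measures 1.59 Å (bond order 0.94), C2-B5 measures 2.53 Å (0.06). At 99% of that stretch the path is not yet at its end: the energy there lies 8.3 kcal/mol above the minimum at the product end of the path. The step comes out with a -26.6 kcal/mol reaction energy between the minima at the two ends of the path, in electronic energy at B3LYP-D3(BJ)/def2-SVP in the gas phase.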